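`CC[N-:4]/[N+:8](C)=[N:1]/C.Br[C:9]#[CH:6]>>CC[N:4]1[N:8](C)[N:1](C)[C:9](Br)=[CH:6]1`

`CC[N-:4]/[N+:8](C)=[N:1]/C.FC(F)(F)[C:9]#[CH:6]>>CC[N:4]1[N:8](C)[N:1](C)[C:9](C(F)(F)F)=[CH:6]1`

Read from left to right, both reactions drawn here are of one class: each is a 1,3-dipolar cycloaddition of an azimine to an alkyne.

Between the bromo member and the trifluoromethyl member one thing is changed: the group on C9, a bromine atom in the one and a trifluoromethyl group in the other. The azimine is an open chain of three nitrogens, identical in both reactions. N4 carries an ethyl group and the formal negative charge, the central N8 carries a methyl group and the formal positive charge, and N1, joined to N8 by a double bond, carries a methyl group. The other molecule in each case is a terminal alkyne, with C9 triply bonded to C6 and a hydrogen on C6. Two bonds form, N1-C9 and N4-C6, and none breaks as drawn. N1-N8 drops to a single bond, and C9-C6 becomes a double bond. The changed group stands directly on a reacting atom: C9 gains the bond to N1. Each product is a neutral five-membered ring of N4, N8, N1, C9 and C6, with the ethyl group on N4, methyl groups on N8 and N1, and the hydrogen on C6.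

Both kinds of energy are asked on one set of geometries, optimised at B3LYP-D3(BJ)/def2-SVP, with the harmonic frequencies from there; two barriers that lie 1.0 kcal/mol or less apart count as too close to call; for either member a barrier is the height above the separated molecules; the barriers are told at B3LYP-D3(BJ)/def2-SVP, in the gas phase, all of them; a free energy here means 298.15 K and an ideal gas at 1 atm for every molecule; two freely moving molecules have become one body at the saddle point, which trades translation and rotation for vibration, and the free energy counts this trade where the electronic energy does not. In electronic energy the barrier is 19.7 kcal/mol for the bromo member and 14.0 kcal/mol for the trifluoromethyl member, a gap of 5.7 kcal/mol with the trifluoromethyl member as the lower. For the bromo member the barrier in free energy is 31.6 kcal/mol, for the trifluoromethyl member it is 27.4 kcal/mol; the trifluoromethyl member's is the lower by 4.2 kcal/mol. Going from electronic energy to free energy, the barrier of the bromo member moves by +11.9 kcal/mol, that of the trifluoromethyl member by +13.4 kcal/mol: the gap (the trifluoromethyl member's barrier less the bromo member's) goes from -5.7 kcal/mol to -4.2 kcal/mol and so moves by 1.5 kcal/mol. For the 532 pairs counted in this class, which 359 reactions make up, the median size of a barrier's move is 13.1 kcal/mol, that of a gap's move 0.5 kcal/mol; 1.0 kcal/mol or less holds for eight of ten gaps; counted over the 355 pairs whose gap is called in electronic energy: the same order in free energy in 315, the other order in 1, too close to call in 39; this pair is among those counted. As for a further pair of this class, what the gap is in electronic energy serves as the estimate in free energy, and 1.0 kcal/mol is what eight of ten keep within; a single barrier is another matter: its median move, 13.1 kcal/mol, is at least twice the gap's, 0.5 kcal/mol; what is counted is how the change of the kind of energy carries through a pair, not the error of the harmonic treatment. For this pair the gap's move is 1.5 kcal/mol: beyond the 1.0 kcal/mol of eight in ten; the pair's order holds: the trifluoromethyl member has the lower barrier in electronic energy and in free energy.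

How often such an estimate holds was counted on some computed cases of the class; for further cases it may hold less often.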